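`F[C:9]1=[CH:3][CH:7]=[CH:6][CH2:1][S:4]1>>F[C:9](/[CH:3]=[CH:7]\[CH:6]=[CH2:1])=[S:4]`

`COC(=O)[C:9]1=[CH:3][CH:7]=[CH:6][CH2:1][S:4]1>>COC(=O)[C:9](/[CH:3]=[CH:7]\[CH:6]=[CH2:1])=[S:4]`

The two reactions shown share their class: either one, taken from left to right as drawn, is a six-electron ring opening of a 2H-thiopyran, in which the bond from sulfur to the saturated ring carbon breaks, to an open-chain thiocarbonyl compound with a cis middle double bond.

The single change between the two structures is the group on C9: a fluorine atom in the fluoro member, and a methoxycarbonyl group, attached through its carbonyl carbon, in the methoxycarbonyl member. On the left-hand side of each reaction stands a six-membered ring of S4, C9, C3, C7, C6 and C1, in which C1 is the methylene carbon and S4 links it to C9. On the right-hand side stands an open chain with S4 at one end, as the sulfur of a thiocarbonyl unit at C9, and C1 at the other, as a terminal methylene carbon. For both members alike, S4-C1 breaks, and no new connection between atoms appears. S4-C9 rises to a double bond, as do C1-C6 and C7-C3; C3-C9 and C6-C7 each drop to a single bond. The changed group sits on C9 on each side, and C9 is itself an atom whose bonds change: in the ring it is the carbon of the C3-C9 double bond next to S4, in the chain the carbon of the S4-C9 double bond.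

Lower means more negative or less positive, and a lower member is named only where the two differ by more than 1.0 kcal/mol; what is compared throughout is the reaction energy at B3LYP-D3(BJ)/def2-SVP in the gas phase; the four numbers rest on the structures optimised at B3LYP-D3(BJ)/def2-SVP, on which the harmonic frequencies are computed at the same level; both reaction energies are defined alike: the difference between the reactant and the product, each at its lowest located minimum, with the left-hand side subtracted; each free energy is that of ideal gases at 1 atm and 298.15 K.

For the reaction energy in electronic energy the calculation returns 4.7 kcal/mol for the fluoro member and 19.2 kcal/mol for the methoxycarbonyl member; the two differ by 14.5 kcal/mol, with the fluoro member the lower.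

The fluoro member has a reaction energy of 2.7 kcal/mol in free energy, the methoxycarbonyl member one of 16.5 kcal/mol; the two differ by 13.8 kcal/mol, with the fluoro member the lower.

On paper, the methoxycarbonyl member's reaction forwards and the fluoro member's backwards add up to an exchange, whose energy is the methoxycarbonyl member's reaction energy less the fluoro member's.

The step from electronic energy to free energy changes the reaction energy of the fluoro member by -2.0 kcal/mol and that of the methoxycarbonyl member by -2.7 kcal/mol; with its sign, the difference is +14.5 kcal/mol before and +13.8 kcal/mol after the change, 0.7 kcal/mol apart.

Within the class (222 counted pairs from 205 reactions), signs aside, the median is 2.8 kcal/mol for a reaction energy's shift and 0.3 kcal/mol for a difference's change, and 0.6 kcal/mol bounds the change in eight pairs out of ten; 181 pairs can be ranked in electronic energy, and in free energy the ranking is unchanged in 171, reversed in none and lost, as too close, in 10; this pair was itself counted.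

Looking ahead to the next pair of this class, the difference in electronic energy serves as the estimate in free energy, to within 0.6 kcal/mol eight times out of ten; of the 181 ranked pairs the ranking survives in 171; the 0.3 kcal/mol of a difference compares with 2.8 kcal/mol for a reaction energy on its own: at least double; the accuracy of the harmonic treatment is not what these counts test.

Held against that rule, this pair's difference changes by 0.7 kcal/mol, outside the rule's 0.6 kcal/mol; and the fluoro member keeps the lower reaction energy from electronic energy to free energy.

How often such an estimate holds was counted on some computed cases of the class; for further cases it may hold less often.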